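Two bonds have to be made in `[CH:7]#[N+:3][CH2-:9].C/[CH:2]=[CH:1]\C1CCCC1>>C[C@@H:2]1[CH2:9][N:3]=[CH:7][C@@H:1]1C1CCCC1`: C7-C1 and C9-C2. As drawn, from left to right, this step is a 1,3-dipolar cycloaddition of a nitrile ylide to an alkene. Of the bonds already there, C1-C2 drops to a single bond and N3-C7 drops from a triple to a double bond; the drawing marks none as breaking. Look at the partners. C7 is the end carbon with one hydrogen, C9 is the methylene end, and N3 stands between them. On the alkene, C1 carries the cyclopentyl group and C2 the methyl group. C7 joins C1 and C9 joins C2, so a five-membered ring closes through C1, C2, C9, N3 and C7, with the cyclopentyl group left hanging from it.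

The saddle point of this step and the minima on both sides were optimised at B3LYP-D3(BJ)/def2-SVP, and each other level here is a single point on those geometries. A synthetic chemist reading this wants two plain things. How far apart do the levels put this one barrier? And how high is it at each of them?

What follows is electronic energy at B3LYP-D3(BJ)/def2-SVP in the gas phase, with each barrier counted from the separated molecules, wherever nothing else is named. Three other levels are on hand, and the shifts come ahead of the barriers.

For the first single point, with B3LYP-D3(BJ)/def2-SVP as the reference, B3LYP/6-31G(d)//B3LYP-D3(BJ)/def2-SVP gives a barrier, counted from the separated molecules, that is 6.3 kcal/mol higher, in electronic energy in the gas phase. For the second, with B3LYP-D3(BJ)/def2-SVP as the reference, PBE0-D3(BJ)/def2-TZVP//B3LYP-D3(BJ)/def2-SVP moves the barrier, counted from the separated molecules, by no more than 0.5 kcal/mol, in electronic energy in the gas phase: the two values count as about the same. For the third, with B3LYP-D3(BJ)/def2-SVP as the reference, ωB97M-V/def2-TZVP//B3LYP-D3(BJ)/def2-SVP gives a barrier, counted from the separated molecules, that is 2.6 kcal/mol higher, in electronic energy in the gas phase.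

Those are the differences. Now come the barriers themselves, taken in the same order of levels. The starting figure is a 7.1 kcal/mol barrier above the separated molecules, in electronic energy at B3LYP-D3(BJ)/def2-SVP in the gas phase. Then comes a 13.4 kcal/mol barrier above the separated molecules, in electronic energy at B3LYP/6-31G(d)//B3LYP-D3(BJ)/def2-SVP in the gas phase. The next single point returns a 7.6 kcal/mol barrier above the separated molecules, in electronic energy at PBE0-D3(BJ)/def2-TZVP//B3LYP-D3(BJ)/def2-SVP in the gas phase. The calculation gives a 9.7 kcal/mol barrier above the separated molecules, in electronic energy at ωB97M-V/def2-TZVP//B3LYP-D3(BJ)/def2-SVP in the gas phase for the third single point.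

The other end of the step is the ring product `C[C@@H]1CN=C[C@@H]1C1CCCC1`. What energy lies between the two sides of the drawing? The optimised structures come with a reaction energy that comes to -68.6 kcal/mol between the separate, relaxed molecules of the two sides, in electronic energy at B3LYP-D3(BJ)/def2-SVP in the gas phase. Next stands a reaction energy that comes to -64.4 kcal/mol between the separate, relaxed molecules of the two sides, in electronic energy at B3LYP/6-31G(d)//B3LYP-D3(BJ)/def2-SVP in the gas phase. The second single point has a reaction energy that comes to -75.3 kcal/mol between the separate, relaxed molecules of the two sides, in electronic energy at PBE0-D3(BJ)/def2-TZVP//B3LYP-D3(BJ)/def2-SVP in the gas phase. The third ends the list with a reaction energy that comes to -75.3 kcal/mol between the separate, relaxed molecules of the two sides, in electronic energy at ωB97M-V/def2-TZVP//B3LYP-D3(BJ)/def2-SVP in the gas phase.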